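Look at the two molecules with me, as somebody does who has only the drawings. The forecaster thought at once of a double hydrogen transfer through a ring. One molecule hands over two hydrogens from neighbouring carbons, and the carbon-nitrogen double bond of the other takes them up. To give the two their names: partner A is `C[CH2:9][CH:5](C)N`, which bears H9, C5, H5 and C9, and partner B is `[H]/[N:1]=[CH:3]\N`, which bears N1 and C3. Read the drawn structures and you can list the changes yourself. H9-C9 breaks and N1-H9 forms. H5-C5 breaks and C3-H5 forms. C5-C9 rises to a double bond, and C3-N1 drops to a single bond. The reacting atoms C9, H9, N1, C3, H5 and C5 make up a ring of six atoms.

How high would the climb be? The forecaster reasoned that two strong bonds from carbon to hydrogen must be given up in the same step, so the transfer should be costly. It thought that the amino group on C5 would help somewhat. It reasoned likewise that the amino group on C3 and the imine nitrogen would make the other molecule a fair taker of the two hydrogens. Its guessed barrier should be read with both thoughts in mind.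

Where on the path would the saddle point lie? The forecaster reasoned that making the enamine should cost about what hydrogenating the imine pays back, so the transition state was expected to lie midway.

And the two new bonds? The forecaster argued that the carbon end of the double bond is the softer one, so its new bond should form later. C3-H5 was therefore expected to be somewhat longer at the saddle point than N1-H9.

Now to the calculation, and you may begin with the geometry. The optimised saddle point has a C3-H5 distance of 1.25 Å at the transition state. On this length, the forecast of 1.42 Å for C3-H5 was 0.17 Å too long. What about the hydrogen on its way to nitrogen? The same structure shows an N1-H9 distance of 1.45 Å. The forecast of 1.35 Å for N1-H9 was 0.10 Å too short, which counts as a hit. The two bonds that are being given up stand beside these: H9-C9 at the transition state, 1.26 Å, is shorter than H5-C5, 1.50 Å.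

How far has each bond come? A word on the bookkeeping is needed here: the charges are IAO charges and the bond orders are of Wiberg's kind, in the IAO basis, at B3LYP-D3(BJ)/def2-SVP. On the side of H5, H5-C5 has made 65% of its change in bond order at the transition state, and C3-H5 has made 64% of its change in bond order. On the side of H9, H9-C9 has made 39% of its change in bond order, and N1-H9 has made 38% of its change in bond order. The guess that C3-H5 would form later than N1-H9, and be the longer of the two, did not hold. For all four, on average the four forming and breaking bonds stand at 51% of their change in bond order. As to the place of the saddle point on the path, the blind forecast that the transition state would be central holds: this is a central transition state.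

Only the energy is left. You need the convention for it: barriers are counted from the separated molecules; unless something else is named they are given in electronic energy, in the gas phase, at ωB97M-V/def2-TZVP//B3LYP-D3(BJ)/def2-SVP. From the two sides of the reaction the computation obtains a reaction energy in electronic energy between the separate, relaxed molecules of the two sides at ωB97M-V/def2-TZVP//B3LYP-D3(BJ)/def2-SVP in the gas phase that comes to 8.1 kcal/mol. At this level the reaction lies uphill of the near balance of cost and payback that the forecaster had guessed. What does it cost to bend each molecule into shape? Here the electronic distortion energy of partner B at B3LYP-D3(BJ)/def2-SVP in the gas phase, 28.1 kcal/mol, is smaller than that of partner A, 52.6 kcal/mol. Against that cost stands an electronic interaction energy of -32.5 kcal/mol between the two distorted partners at the transition state at B3LYP-D3(BJ)/def2-SVP in the gas phase. The geometry's own level yields a barrier in electronic energy above the separated molecules at B3LYP-D3(BJ)/def2-SVP in the gas phase that comes to 48.1 kcal/mol. The calculation then arrives at a barrier in electronic energy above the separated molecules at ωB97M-V/def2-TZVP//B3LYP-D3(BJ)/def2-SVP in the gas phase that comes to 58.2 kcal/mol. For the height of the climb, the blind forecast of 50.0 kcal/mol for the barrier in electronic energy above the separated molecules at ωB97M-V/def2-TZVP//B3LYP-D3(BJ)/def2-SVP in the gas phase was 8.2 kcal/mol too low.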